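The reactant side holds one molecule: an imine carbon that carries an N-H imine nitrogen, a hydroxymethyl group and the nitrogen of an isocyanate group. The whole change as drawn is `[H]/N=[C:3](\[N:9]=[C:7]=O)[CH2:2]O>>N=[C:3]=[N:9][C:7](=O)[CH2:2]O`. On the product side the hydroxymethyl group sits on the former isocyanate carbon, now an acyl carbonyl, and a carbodiimide unit stands where the imine was. C2-C7 forms and C2-C3 breaks, and the reacting atoms make a ring of four atoms at the transition state.

The Wiberg bond orders (IAO basis, at B3LYP-D3(BJ)/def2-SVP) of the bonds that change, each at the reactant end of the path, at the transition state and at the product end: C2-C7 0.01, 0.36, 0.93; C2-C3 0.97, 0.27, 0.01; C3-N9 1.06, 1.32, 1.83; N9-C7 1.90, 1.28, 1.07.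

The hydroxymethyl carbon is the shared end of both bonds, the old one to the imine carbon and the new one to the isocyanate carbon, and of the bonds that form or break, C2-C3, which breaks, has come furthest at the transition state, 74% of its change in bond order, and C2-C7, which forms, least, 38%.

Again reactant end, transition state, product end of the path: the labelled atoms' IAO charges, at B3LYP-D3(BJ)/def2-SVP, in e: C2 -0.04, -0.16, -0.09; C3 0.26, 0.38, 0.37; N9 -0.31, -0.38, -0.30; C7 0.52, 0.47, 0.43.

C2 is the migrating methylene carbon, with its hydroxyl oxygen attached throughout. The calculation finds that among the labelled atoms C2 has become more negative by 0.12 e on the way to the transition state, more than any other.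

C3 is the imine carbon that the methylene group leaves; it keeps the N-H nitrogen on one side and N9 on the other. In the computed charges, on the way to the transition state C3 has become more positive by 0.12 e: the largest such shift among the labelled atoms.

Summed without regard to sign, the charge on the labelled atoms is larger at the transition state than at either end of the path.

Reactant end of the path, transition state, product end: in that order, the sum of the Wiberg orders of the changing bonds that end at one atom: C2 (C2-C7 and C2-C3): 0.98, 0.63, 0.94, the transition state's the lowest of the three; C3 (C2-C3 and C3-N9): 2.03, 1.59, 1.84, the transition state's the lowest of the three.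

For this shift of the hydroxymethyl group from the imine carbon to the isocyanate carbon, the computed path has a barrier in electronic energy above the minimum at the reactant end of the path at ωB97M-V/def2-TZVP//B3LYP-D3(BJ)/def2-SVP in the gas phase that comes to 82.5 kcal/mol.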